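Which bonds have to be made and which broken in `[F:5][C:7][F:3].CC(=O)OCC(C)(C)[C:4]#[CH:1]>>CC(=O)OCC(C)(C)[C:4]1=[CH:1][C:7]1([F:5])[F:3]`? Two have to be made, C7-C1 and C7-C4, and the drawing breaks none. The step drawn here, read from left to right, is an addition of a singlet carbene to an alkyne (a cyclopropene forms). What are the two molecules? The carbene `[F:5][C:7][F:3]` is a single carbon, C7, bearing F5 and F3 and nothing else. Its partner `[CH:1]#[C:4]C(C)(C)COC(C)=O` is a terminal alkyne. C1 carries one hydrogen. C4 carries a quaternary carbon with two methyl groups and a methylene group, and the methylene group is joined to the alcohol oxygen of an acetate ester. What do you get once C7 is bonded to both alkyne carbons? The product `CC(=O)OCC(C)(C)[C:4]1=[CH:1][C:7]1([F:5])[F:3]` has a new three-membered ring of C1, C4 and C7. In that ring C7 bears F5 and F3, C1 bears a hydrogen, C4 bears the quaternary carbon, and C1-C4, triple in the alkyne, is a double bond. Gas phase, electronic energies, barriers from the separated molecules; the geometries come from B3LYP-D3(BJ)/def2-SVP. The barrier of this step: 9.2 kcal/mol at B3LYP/def2-SVP; 4.7 kcal/mol at B3LYP-D3(BJ)/def2-SVP; the move, -4.5 kcal/mol. Eight of ten of the 112 steps of its class computed alike show a move between -5.2 kcal/mol and -3.6 kcal/mol, with a median of -4.4 kcal/mol: this step lies inside that span. For a next step computed alike, put the B3LYP-D3(BJ)/def2-SVP barrier at the B3LYP/def2-SVP barrier plus the class's median, allowance 0.8 kcal/mol: among the steps counted the allowance covered eight of ten or more. With nothing added this step's barriers at B3LYP/def2-SVP and at B3LYP-D3(BJ)/def2-SVP lie 4.5 kcal/mol apart; with the median added the sum reads 4.8 kcal/mol and misses by 0.1 kcal/mol: within the allowance. This step belongs to the 112 steps counted.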